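I start with the drawing: `CO[c:4]1[cH:8][cH:7]o[cH:6]1.Fc1cccc(C[CH:5]=[O:3])c1>>CO[C:4]1=[CH:8][C@@H:7]2O[C@H:6]1[O:3][C@H:5]2Cc1cccc(F)c1`. C4 carries the methoxy group and sits in the five-membered ring between C6 and C8. C6 and C7 are the two ring carbons bonded to the ring oxygen, and each bears one hydrogen. C6 is directly bonded to C4, the carbon with the methoxy group. C7 reaches C4 only through C8. On the other molecule, C5 is the aldehyde carbon, double-bonded to O3 and bearing a hydrogen and a methylene group, and that methylene group leads to the fluorinated benzene ring.

Now I read off the changes. Two bonds form: C7-C5 and C6-O3. C8-C4 rises to a double bond, and C5-O3 drops to a single bond. In the product, a new six-membered ring runs through C7, C8, C4, C6, O3 and C5, and the old ring oxygen bridges C6 and C7. The step drawn here, read from left to right, is a hetero-Diels-Alder reaction of a diene with a heterodienophile. At the transition state, the reacting atoms form a ring of six atoms, and the calculation labels it exo.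

That gives me one saddle point. What number do I call its barrier? How far does that number move with the kind of energy, the level and the medium?

I fix my convention now: energies are given in electronic energy at ωB97M-V/def2-TZVP//B3LYP-D3(BJ)/def2-SVP in the gas phase and a barrier is counted from the separated molecules, unless something else is named. My starting point is a barrier of 24.3 kcal/mol above the separated molecules, in electronic energy at ωB97M-V/def2-TZVP//B3LYP-D3(BJ)/def2-SVP in the gas phase.

I take the kinds of energy one at a time. Zero-point energy is the vibrational energy that a molecule keeps even at absolute zero. With that term included, I write down a barrier of 26.1 kcal/mol above the separated molecules, in electronic energy with zero-point energy at ωB97M-V/def2-TZVP//B3LYP-D3(BJ)/def2-SVP in the gas phase. Enthalpy comes next, with a barrier of 25.3 kcal/mol above the separated molecules, in enthalpy at ωB97M-V/def2-TZVP//B3LYP-D3(BJ)/def2-SVP in the gas phase. Free energy then brings a barrier of 40.3 kcal/mol above the separated molecules, in free energy (harmonic, 1 atm) at ωB97M-V/def2-TZVP//B3LYP-D3(BJ)/def2-SVP in the gas phase. Treating the low modes differently gives a barrier of 40.9 kcal/mol above the separated molecules, in free energy (low modes after Grimme, 1 atm) at ωB97M-V/def2-TZVP//B3LYP-D3(BJ)/def2-SVP in the gas phase. I change the standard state and note a barrier of 38.5 kcal/mol above the separated molecules, in free energy (harmonic, 1 M) at ωB97M-V/def2-TZVP//B3LYP-D3(BJ)/def2-SVP in the gas phase. Beside it I place a barrier of 39.1 kcal/mol above the separated molecules, in free energy (low modes after Grimme, 1 M) at ωB97M-V/def2-TZVP//B3LYP-D3(BJ)/def2-SVP in the gas phase.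

Next I keep the geometries and change the level. On the geometries optimised at B3LYP-D3(BJ)/def2-SVP, the saddle point's and those of the minima on both sides, the barrier in electronic energy above the separated molecules in the gas phase comes to 21.3 kcal/mol at B3LYP-D3(BJ)/def2-SVP, 21.7 kcal/mol at M06-2X/6-31G(d), 26.0 kcal/mol at M06-2X/def2-TZVP and 24.3 kcal/mol at ωB97M-V/def2-TZVP. I set each against the geometry's own level: from B3LYP-D3(BJ)/def2-SVP to M06-2X/6-31G(d)//B3LYP-D3(BJ)/def2-SVP the barrier, counted from the separated molecules, moves by 0.4 kcal/mol: the two values count as about the same; both barriers are in electronic energy in the gas phase. Next, from B3LYP-D3(BJ)/def2-SVP to M06-2X/def2-TZVP//B3LYP-D3(BJ)/def2-SVP the barrier, counted from the separated molecules, rises by 4.7 kcal/mol; both barriers are in electronic energy in the gas phase.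

Last comes the medium. The barrier, counted from the separated molecules, moves by 0.4 kcal/mol on the way from the gas phase into a conductor-like polarizable continuum model of acetonitrile, at B3LYP-D3(BJ)/def2-SVP, in electronic energy: the two values count as about the same. In the same way, the barrier, counted from the separated molecules, moves by 0.3 kcal/mol on the way from the gas phase into the SMD (solvation model based on density) continuum model of acetonitrile, at B3LYP-D3(BJ)/def2-SVP, in electronic energy: the two values count as about the same. Turning to the other solvent, the barrier, counted from the separated molecules, moves by 0.2 kcal/mol on the way from the gas phase into a conductor-like polarizable continuum model of toluene, at B3LYP-D3(BJ)/def2-SVP, in electronic energy: the two values count as about the same. Likewise, the barrier, counted from the separated molecules, moves by 0.6 kcal/mol on the way from the gas phase into the SMD (solvation model based on density) continuum model of toluene, at B3LYP-D3(BJ)/def2-SVP, in electronic energy: the two values count as about the same.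

Where does the step lead? The path has a reaction energy of 12.8 kcal/mol between the minima at the two ends of the path, in electronic energy at B3LYP-D3(BJ)/def2-SVP in the gas phase. The path shows a reaction energy of 6.2 kcal/mol between the minima at the two ends of the path, in electronic energy at ωB97M-V/def2-TZVP//B3LYP-D3(BJ)/def2-SVP in the gas phase.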